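`CS[C:5](=[S:1])[O:6][CH2:4][C@@H:8](C)C(F)(F)F`

I start with the groups. C5 carries a methylthio group, the doubly bonded sulfur S1 and the oxygen O6. O6 leads on to the methylene carbon C4, and C4 is joined to C8. C8 holds H8, a methyl group and a trifluoromethyl group.

I write the step down: `CS[C:5](=[S:1])[O:6][CH2:4][C@@H:8](C)C(F)(F)F>>CS[C:5]([SH:1])=[O:6].C[C:8](C(F)(F)F)=[CH2:4]`. As drawn, from left to right, this step is a Chugaev elimination.

I list the drawn changes. H8-S1 forms. H8-C8 breaks. C4-O6 breaks. C8-C4 rises to a double bond. O6-C5 rises to a double bond. C5-S1 drops to a single bond. At the transition state the reacting atoms form a ring of six atoms.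

Now the open questions. How high is that saddle point? Which kind of energy do I quote for it? From which point do I count?

I settle the convention now: barriers are counted from the reactant at its lowest located minimum; unless something else is named they are given in electronic energy, in the gas phase, at ωB97M-V/def2-TZVP//B3LYP-D3(BJ)/def2-SVP. I begin with the bare electronic energy. The calculation finds a 45.8 kcal/mol barrier in electronic energy above the reactant at its lowest located minimum at ωB97M-V/def2-TZVP//B3LYP-D3(BJ)/def2-SVP in the gas phase.

Next I have a 40.5 kcal/mol barrier in electronic energy with zero-point energy above the reactant at its lowest located minimum at ωB97M-V/def2-TZVP//B3LYP-D3(BJ)/def2-SVP in the gas phase. Going from electronic energy to electronic energy with zero-point energy at B3LYP-D3(BJ)/def2-SVP in the gas phase lowers the barrier, counted from the reactant at its lowest located minimum, by 5.3 kcal/mol.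

Enthalpy is my next stop. The enthalpy of activation is the enthalpy of the transition state minus the enthalpy of the reactant. For this kind of energy I write a 40.8 kcal/mol barrier in enthalpy above the reactant at its lowest located minimum at ωB97M-V/def2-TZVP//B3LYP-D3(BJ)/def2-SVP in the gas phase. Going from electronic energy to enthalpy at B3LYP-D3(BJ)/def2-SVP in the gas phase lowers the barrier, counted from the reactant at its lowest located minimum, by 5.0 kcal/mol.

Free energy comes now, and I take the harmonic treatment of the low modes at the start. That treatment brings a 40.0 kcal/mol barrier in free energy (harmonic, 1 atm) above the reactant at its lowest located minimum at ωB97M-V/def2-TZVP//B3LYP-D3(BJ)/def2-SVP in the gas phase. Going from electronic energy to free energy (harmonic, 1 atm) at B3LYP-D3(BJ)/def2-SVP in the gas phase lowers the barrier, counted from the reactant at its lowest located minimum, by 5.8 kcal/mol. I change the treatment of the low modes. Now I hold a 40.1 kcal/mol barrier in free energy (low modes after Grimme, 1 atm) above the reactant at its lowest located minimum at ωB97M-V/def2-TZVP//B3LYP-D3(BJ)/def2-SVP in the gas phase. Going from electronic energy to free energy (low modes after Grimme, 1 atm) at B3LYP-D3(BJ)/def2-SVP in the gas phase lowers the barrier, counted from the reactant at its lowest located minimum, by 5.7 kcal/mol.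

The standard state is my last switch. Harmonic again, I note a 40.0 kcal/mol barrier in free energy (harmonic, 1 M) above the reactant at its lowest located minimum at ωB97M-V/def2-TZVP//B3LYP-D3(BJ)/def2-SVP in the gas phase. With the other low-mode treatment I note a 40.1 kcal/mol barrier in free energy (low modes after Grimme, 1 M) above the reactant at its lowest located minimum at ωB97M-V/def2-TZVP//B3LYP-D3(BJ)/def2-SVP in the gas phase.

Next I ask where the count starts. The step begins from one molecule, `CSC(=S)OC[C@@H](C)C(F)(F)F`. Every barrier up to here counts from that reactant at its lowest located minimum. The minimum at the reactant end of the path is a starting point of its own. Back in electronic energy, I count from that minimum and arrive at a 45.8 kcal/mol barrier in electronic energy above the minimum at the reactant end of the path at ωB97M-V/def2-TZVP//B3LYP-D3(BJ)/def2-SVP in the gas phase.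

Where does the step lead? The step shows a reaction energy in electronic energy between the minima at the two ends of the path at B3LYP-D3(BJ)/def2-SVP in the gas phase that comes to 8.5 kcal/mol. The step also shows a reaction energy in electronic energy between the minima at the two ends of the path at ωB97M-V/def2-TZVP//B3LYP-D3(BJ)/def2-SVP in the gas phase that comes to 8.3 kcal/mol.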